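Two new bonds have to be made in `O=C1CC[N+:6](=[CH2:5])[N-:3]1.CCC[CH:1]=[CH2:8]>>CCC[C@H:1]1[N:3]2C(=O)CC[N:6]2[CH2:5][CH2:8]1`: C5-C8 and N3-C1. C5-N6 and C8-C1 each drop to a single bond in the same step.

The left partner is a five-membered ring with a carbonyl group. N6 carries the formal positive charge and the exocyclic methylene carbon C5. N3, its neighbour in the ring, carries the formal negative charge and is bonded to the carbonyl carbon. The other partner is an alkene: C8 is its methylene end and C1 bears the propyl group. C5 joins C8 and N3 joins C1, so the propyl-bearing carbon ends up on nitrogen.

The product has two five-membered rings sharing the nitrogen-nitrogen bond. The new one runs from N3 through C1, C8 and C5 to N6.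

The step drawn here, read from left to right, is a 1,3-dipolar cycloaddition of an azomethine imine to an alkene.

The saddle point of this step has the exo shape, with propyl as the reference group. It was located, along with the minima on both sides, at B3LYP-D3(BJ)/def2-SVP. Every other level named below is a single point on those geometries.

Three questions are open. What does a change of level do to the barrier? How high is the barrier at each level? And what reaction energy does each level give?

Unless something else is named, an energy here is an electronic energy at B3LYP-D3(BJ)/def2-SVP in the gas phase and a barrier is counted from the separated molecules.

Start with the level whose name stands closest to that of the geometry's own. Set against B3LYP-D3(BJ)/def2-SVP, B3LYP/def2-SVP//B3LYP-D3(BJ)/def2-SVP raises the barrier, counted from the separated molecules, by 7.9 kcal/mol; both barriers are in electronic energy in the gas phase.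

The remaining level carries another functional and another basis set. Set against B3LYP-D3(BJ)/def2-SVP, M06-2X/6-311+G(d,p)//B3LYP-D3(BJ)/def2-SVP raises the barrier, counted from the separated molecules, by 3.3 kcal/mol; both barriers are in electronic energy in the gas phase.

That settles the shifts. Now the heights themselves. On the geometries optimised at B3LYP-D3(BJ)/def2-SVP, the saddle point's and those of the minima on both sides, the barrier in electronic energy above the separated molecules in the gas phase comes to 3.2 kcal/mol at B3LYP-D3(BJ)/def2-SVP, 11.1 kcal/mol at B3LYP/def2-SVP and 6.5 kcal/mol at M06-2X/6-311+G(d,p).

What remains is the far end of the path, the product against the two reactants. The step carries a -45.0 kcal/mol reaction energy between the separate, relaxed molecules of the two sides, in electronic energy at B3LYP-D3(BJ)/def2-SVP in the gas phase. Next comes a -37.7 kcal/mol reaction energy between the separate, relaxed molecules of the two sides, in electronic energy at B3LYP/def2-SVP//B3LYP-D3(BJ)/def2-SVP in the gas phase. The calculation closes on a -46.5 kcal/mol reaction energy between the separate, relaxed molecules of the two sides, in electronic energy at M06-2X/6-311+G(d,p)//B3LYP-D3(BJ)/def2-SVP in the gas phase.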